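`C[B@@H-:8](c1ccccc1F)[N+:3](C)=[CH2:4]`

In the reactant the boron atom B8 bears a methyl group, a fluorophenyl ring, the hydrogen H8 and the nitrogen N3, and it carries a formal negative charge. The fluorine stands on the ring carbon next to the one bonded to B8. N3 carries a formal positive charge, a methyl group of its own and a double bond to C4, a methylene end with two hydrogens. The reaction as drawn is `C[B@@H-:8](c1ccccc1F)[N+:3](C)=[CH2:4]>>C[B:8](c1ccccc1F)[N:3](C)[CH3:4]`. The step drawn here, read from left to right, is a hydride shift from boron to carbon in the Lewis adduct of a borane and an imine. The step starts from the Lewis adduct of the borane and the imine, and the B-N bond stays; the saddle point and the path are computed here for that adduct alone, in the gas phase. The B8-H8 bond breaks and the H8-C4 bond forms. The atoms that give and take H8, B8 and C4, are both bonded to N3. The C4-N3 bond drops to a single bond. In the product C4 bears three hydrogens and is a methyl group, N3 bears two methyl groups and B8, and B8 is bonded to three atoms and holds no hydrogen. Neither B8 nor N3 bears a formal charge there. Electronic energies in the gas phase, barriers from the reactant at its lowest located minimum; both levels on geometries from B3LYP-D3(BJ)/def2-SVP. Between B3LYP-D3(BJ)/def2-SVP and ωB97M-V/def2-TZVP this step's barrier moves by -0.7 kcal/mol: from 30.4 kcal/mol to 29.7 kcal/mol. The median move among 108 steps of its class computed alike is -0.6 kcal/mol; eight of ten moves range from -1.8 kcal/mol to +0.3 kcal/mol: this step lies inside that span. The median move of the class, -0.6 kcal/mol, falls short of the allowance in size, so the allowance weighs more; for a next step computed alike, put the ωB97M-V/def2-TZVP barrier at the B3LYP-D3(BJ)/def2-SVP barrier plus the class's median, allowance 1.2 kcal/mol: among the steps counted the allowance covered eight of ten or more. With no median added, this step's two barriers, 30.4 kcal/mol and 29.7 kcal/mol, are 0.7 kcal/mol apart; the sum with the median, 29.8 kcal/mol, is 0.1 kcal/mol off, within the allowance. This step is one of the 108 steps counted.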